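`CC(=O)[N-:2][N+:6](C)=[CH2:3].C[C:1]#[CH:7]>>CC(=O)[N:2]1[N:6](C)[CH2:3][C:1](C)=[CH:7]1`

`CC(=O)[N-:2][N+:6](C)=[CH2:3].CO[C:1]#[CH:7]>>CO[C:1]1=[CH:7][N:2](C(C)=O)[N:6](C)[CH2:3]1`

The two reactions shown share their class: either one, taken from left to right as drawn, is a 1,3-dipolar cycloaddition of an azomethine imine to an alkyne.

One group is swapped between the two reactions: the methyl member has a methyl group on C1, and the methoxy member has a methoxy group, attached to C1 through its oxygen. Two molecules stand on the left-hand side of each reaction. One is the azomethine imine that both members share: N2 carries an acetyl group and the negative charge, N6 carries a methyl group and the positive charge, and N6 is double-bonded to the methylene carbon C3. The other is a terminal alkyne, with C1 triple-bonded to C7 and a hydrogen on C7. One molecule stands on the right-hand side, a five-membered ring running N2, N6, C3, C1, C7, with no formal charges. It has two bonds that the left-hand side lacks: C3-C1 forms and N2-C7 forms. The C3-N6 double bond drops to a single bond, and the C1-C7 triple bond is drawn as a double bond in the ring. The changed group sits on C1 on both sides, directly on an atom whose bonds change. On the right-hand side, C3 and C7 are the ring neighbours of that atom.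

Only the medium changes; the reaction energies stay electronic and at B3LYP-D3(BJ)/def2-SVP; lower means more negative or less positive, and a lower member is named only where the two differ by more than 1.0 kcal/mol; structures are not part of the comparison: reactants and products are the gas-phase ones in both media; either member's reaction energy is a difference between the separate, relaxed molecules of the two sides: right-hand side less left-hand side.

The reaction energies in the gas phase are -63.5 kcal/mol (the methyl member) and -71.7 kcal/mol (the methoxy member), so that the methoxy member lies 8.2 kcal/mol lower.

For the reaction energy in a conductor-like polarizable continuum model of toluene the calculation returns -61.0 kcal/mol for the methyl member and -69.4 kcal/mol for the methoxy member; the two differ by 8.4 kcal/mol, with the methoxy member the lower.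

The methoxy member's reaction energy less the methyl member's equals the energy of an exchange on paper, in which the methoxy member's reaction runs forwards and the methyl member's backwards.

Putting the conductor-like model of toluene in place of the gas phase shifts the methyl member's reaction energy by +2.5 kcal/mol and the methoxy member's by +2.3 kcal/mol; the difference between the two changes by 0.2 kcal/mol, from -8.2 kcal/mol to -8.4 kcal/mol.

For 79 pairs from 92 reactions of the class, a reaction energy shifts by 2.9 kcal/mol in the median, a difference by 0.4 kcal/mol (sizes only); eight in ten differences change by 1.0 kcal/mol at most; ranking is possible in the gas phase for 55 pairs: in the conductor-like model of toluene the ranking comes out the same in 54, opposite in none, too close to call in 1; that count includes this pair.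

For one more pair from the class, no correction is applied: the difference in the gas phase is taken over in the conductor-like model of toluene, and eight times out of ten that misses by 1.0 kcal/mol or less; of the 55 ranked pairs the ranking survives in 54; one reaction energy alone shifts by 2.9 kcal/mol in the median, at least double the 0.4 kcal/mol of a difference; agreement between the two settings is counted; the accuracy of the continuum model is a separate matter.

In this pair the difference changes by 0.2 kcal/mol, within the rule's 1.0 kcal/mol; the methoxy member stays the lower member, in the gas phase and in the conductor-like model of toluene.

How often such an estimate holds was counted on some computed cases of the class; for further cases it may hold less often.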